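`C/[N:8]=[CH:9]/[CH:3]=[C:5](/c1ccc([N+](=O)[O-])cc1)[O:1][C:2](C)=O>>C[N:8](/[CH:9]=[CH:3]\[C:5](c1ccc([N+](=O)[O-])cc1)=[O:1])[C:2](C)=O`

`C/[N:8]=[CH:9]/[CH:3]=[C:5](/c1cccc(F)c1)[O:1][C:2](C)=O>>C[N:8](/[CH:9]=[CH:3]\[C:5](c1cccc(F)c1)=[O:1])[C:2](C)=O`

Taken from left to right as drawn, the one reaction is a 1,5-shift of an acyl group from oxygen to nitrogen and so is the other.

The 4-nitrophenyl member and the 3-fluorophenyl member share one working part, the five-atom chain O1, C5, C3, C9, N8, and the acetyl group that changes its place on that chain. On the left-hand side of each reaction, O1 carries the acetyl group through its carbonyl carbon C2. C5 is double-bonded to C3, C3 is single-bonded to C9, and C9 is double-bonded to N8, which bears a methyl group. On the right-hand side, the acetyl group stands on nitrogen: N8 is bonded to its methyl group, to C9 and to C2, and O1 is a ketone oxygen on C5. Any chemist reading the two sides sees the same bond changes in both members. N8-C2 is the new bond, and O1-C2 breaks. C5-O1 rises to a double bond, and so does C9-C3. N8-C9 drops to a single bond, and so does C3-C5. The one group that differs is the aromatic ring on C5: 4-nitrophenyl in one member, 3-fluorophenyl in the other. The nitro group stands para to the ring carbon bonded to C5, and the fluorine stands meta to it. On both sides of each reaction, the ring sits directly on C5, an atom of two bonds that change. C5 is bonded to O1, the atom that gives up C2, and stands three bonds from N8, the atom that receives it.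

The four reaction energies are electronic energies, computed at B3LYP-D3(BJ)/def2-SVP; which member has the lower, that is the more negative, reaction energy is said only for differences above 1.0 kcal/mol; a reaction energy is, for both members, the difference between the reactant and the product, each at its lowest located minimum, left-hand side subtracted from right-hand side; in the solvent model no structure is relaxed again: reactants and products stand as optimised in the gas phase.

Taken in the gas phase, the reaction energy is -11.9 kcal/mol in the 4-nitrophenyl member's case and -12.4 kcal/mol in the 3-fluorophenyl member's; the two differ by 0.5 kcal/mol: too close to call.

The 4-nitrophenyl member's reaction energy in a conductor-like polarizable continuum model of acetonitrile amounts to -12.0 kcal/mol, the 3-fluorophenyl member's to -13.1 kcal/mol; the two differ by 1.1 kcal/mol, with the 3-fluorophenyl member the lower.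

Run the 3-fluorophenyl member's reaction forwards and the 4-nitrophenyl member's backwards, on paper: the energy of that exchange is the 3-fluorophenyl member's reaction energy less the 4-nitrophenyl member's.

The shifts from the gas phase to the conductor-like model of acetonitrile are -0.1 kcal/mol (the 4-nitrophenyl member) and -0.7 kcal/mol (the 3-fluorophenyl member); the difference was -0.5 kcal/mol and becomes -1.1 kcal/mol: a change of 0.6 kcal/mol.

In this class, where 168 pairs of 147 reactions are counted, this change of medium shifts a reaction energy by 2.0 kcal/mol and the difference within a pair by 1.1 kcal/mol, median sizes; in eight pairs out of ten the difference changes by at most 2.2 kcal/mol; a lower member can be named in the gas phase in 107 pairs: in the conductor-like model of acetonitrile the same member is lower in 82, the other in 2, and the call is too close in 23; this pair was itself counted.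

Given a further pair from this class, the difference in the gas phase serves as the estimate in the conductor-like model of acetonitrile, to within 2.2 kcal/mol eight times out of ten; the lower member stays the lower in 82 of 107 pairs that can be ranked; the 1.1 kcal/mol of a difference compares with 2.0 kcal/mol for a reaction energy on its own: larger, though not double; what is measured is the change of medium, not the error of the continuum model.

The rule, applied to this pair, misses by 0.6 kcal/mol, within the 2.2 kcal/mol allowed; and a ranking is possible in the conductor-like model of acetonitrile (the 3-fluorophenyl member lower) but not in the gas phase.

How often such an estimate holds was counted on some computed cases of the class; for further cases it may hold less often.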